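The bonds to be made and broken carry their atom labels in the reaction as drawn: `[BH3-:6][NH3+:9].C[C@H](c1c(F)c(F)c(F)c(F)c1F)[CH:2]=[O:1]>>[BH2:6][NH2:9].C[C@H](c1c(F)c(F)c(F)c(F)c1F)[CH2:2][OH:1]`. The step drawn here, read from left to right, is a transfer of two hydrogens from an amine borane to a carbonyl group. H9-O1 and H6-C2 have to be made, H9-N9 and B6-H6 have to be broken, and C2-O1 drops to a single bond. The amine borane holds two heavy atoms, boron B6 and nitrogen N9, joined by a single bond. B6 bears three hydrogens, H6 among them, and a formal negative charge. N9 bears three hydrogens, H9 among them, and a formal positive charge. H6 passes from B6 to C2, and H9 passes from N9 to O1. The other partner is an aldehyde. Its carbonyl carbon C2 bears one hydrogen, a double bond to O1 and a bond to a neighbouring carbon, while O1 is bonded to C2 alone and bears no hydrogen. That neighbouring carbon is a stereocentre: it carries a hydrogen, a methyl group and a benzene ring whose five remaining positions all bear fluorine. The stereocentre, the methyl group and the ring take no part in the bond changes as drawn. On the right stand two neutral molecules. The alcohol has C2 bearing the former H6 beside its original hydrogen and O1 bearing the former H9. In the other product, B6 and N9 each bear two hydrogens and no formal charge, and the line between them is drawn single. Barriers from the complex of the two partners, in electronic energy, in the gas phase, on geometries optimised at B3LYP-D3(BJ)/def2-SVP. Counted from the separated molecules this step's barrier at M06-2X/def2-TZVP is 1.2 kcal/mol: the two first bind to a complex 9.6 kcal/mol below them, and it is from that complex that the climb to the saddle point starts; so the barriers here count from it. +2.3 kcal/mol: by so much this step's barrier moves from M06-2X/def2-TZVP, 10.8 kcal/mol, to ωB97M-V/def2-TZVP, 13.1 kcal/mol. The 155 steps of its class computed alike show +2.3 kcal/mol in the median for that change, eight of ten between +1.7 kcal/mol and +2.9 kcal/mol: this step lies inside that span. Add the class's median to a barrier at M06-2X/def2-TZVP: in eight of ten or more of these steps the sum lay within 0.6 kcal/mol of the barrier at ωB97M-V/def2-TZVP; on a next step of the class allow for as much. For this step too the sum came within the allowance: 13.1 kcal/mol, 0.0 kcal/mol from its barrier at ωB97M-V/def2-TZVP; with nothing added the two barriers lie 2.3 kcal/mol apart; this step is itself among the 155 steps counted.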